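As drawn in `C[N+:5]([C-:8](Cl)[CH:4]=[CH2:6])=[CH2:1]>>C[N:5]1[C:8](Cl)=[CH:4][CH2:6][CH2:1]1`, a chlorine atom and a vinyl group sit on C8, a methyl group sits on N5, and C1 is an unsubstituted methylene end double-bonded to N5. The step drawn here, read from left to right, is a 1,5-electrocyclisation of a C-vinyl azomethine ylide. The five reacting atoms make an open chain that runs C1, N5, C8, C4, C6, and the two methylene ends, C1 and C6, stand at its termini with no bond between them. N5 carries the formal positive charge and its neighbour C8 the formal negative charge, so the reactant is neutral overall. The chain holds two double bonds, N5-C1 and C4-C6, separated by C8. C4 bears one hydrogen, while C1 and C6 bear two each. C8 bears no hydrogen: its substituent outside the chain is the chlorine atom, and the substituent on N5 outside the chain is the methyl group. Four bonds change in the step. C1-C6 forms, the one new bond, between the two methylene ends. N5-C1 drops to a single bond, and C4-C6 drops to a single bond. C8-C4 rises to a double bond. The bonds to chlorine and to the methyl group are untouched, and no hydrogen changes its atom. The product `C[N:5]1[CH2:1][CH2:6][CH:4]=[C:8]1Cl` is a five-membered ring closed by C1-C6, with its one double bond at C8-C4, chlorine on the doubly bonded C8 and both formal charges gone. On geometries from B3LYP-D3(BJ)/def2-SVP throughout: electronic energies in the gas phase, with barriers from the reactant at its lowest located minimum. 12.6 kcal/mol at M06-2X/def2-TZVP, 10.2 kcal/mol at ωB97M-V/def2-TZVP: this step's barrier moves by -2.4 kcal/mol between the two. The class's own record, 93 steps computed alike: a median move of -1.6 kcal/mol, eight of ten from -2.4 kcal/mol to -1.4 kcal/mol: this step lies at the lower edge of that span. The barrier at M06-2X/def2-TZVP with the class's median added came within 0.8 kcal/mol of the barrier at ωB97M-V/def2-TZVP in eight of ten or more of these steps: allow for as much on a next step of the class. For this step the sum is 11.0 kcal/mol and the barrier at ωB97M-V/def2-TZVP 10.2 kcal/mol: 0.8 kcal/mol apart, within the allowance; taken as it is, the barrier at M06-2X/def2-TZVP misses that at ωB97M-V/def2-TZVP by 2.4 kcal/mol; this step is itself among the 93 steps counted.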